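In `C[C:2](/[CH:4]=[CH:7]/N)=[CH:5]\N>>C[C:2]1=[CH:4][C@H:7](N)[C@H:5]1N`, the one bond to be made joins C5 to C7, and no bond has to be broken outright. In this step, as in every member of its class, a carbon-carbon bond forms, a carbon-carbon single bond becomes a double bond and two carbon-carbon double bonds become single bonds; the members are steps that start from one molecule, all from a public data set and recomputed here. For the class it counts which bonds change and which of them share an atom, nothing else in the molecule; no member has more than 10 non-hydrogen atoms. The reactant is an open-chain diene: C5, C2, C4 and C7 stand in a row, with the double bonds C2-C5 and C4-C7 on either side of the single bond C2-C4. The two ends of that row, C5 and C7, each carry an amino group and one hydrogen, C4 carries one hydrogen, and C2 carries the methyl group. As drawn, the amino group on C5 stands trans to C4 across C2-C5, and the amino group on C7 stands trans to C2 across C4-C7. As C5-C7 forms, C2-C5 drops to a single bond, C4-C7 drops to a single bond, and C2-C4 rises to a double bond. At the saddle point the reacting atoms form a ring of four atoms. The product is a cyclobutene, whose four-membered ring is closed by the new bond. Its double bond, C2-C4, has the methyl group on C2 and a hydrogen on C4, while C5 and C7 are now stereocentres, each bearing an amino group and a hydrogen. Barriers from the minimum at the reactant end of the path, in electronic energy, in the gas phase, on geometries optimised at B3LYP-D3(BJ)/def2-SVP. This step's barrier reads 33.7 kcal/mol at B3LYP-D3(BJ)/def2-SVP and 33.1 kcal/mol at ωB97M-V/def2-TZVP, a move by -0.6 kcal/mol. Over 388 steps of the class, computed alike, that change has a median of +1.2 kcal/mol; its middle eight tenths run from -0.1 kcal/mol to +2.5 kcal/mol: this step lies under the lower end of that span. The class moves by +1.2 kcal/mol in the median, by less than its allowance; on a single step the median may help or not; for a next step computed alike expect the barrier at ωB97M-V/def2-TZVP within 1.3 kcal/mol of its barrier at B3LYP-D3(BJ)/def2-SVP plus the class's median: the sum lay that near in eight of ten or more of the steps counted. Left as it stands, this step's 33.7 kcal/mol at B3LYP-D3(BJ)/def2-SVP lies 0.6 kcal/mol from its barrier at ωB97M-V/def2-TZVP; the sum with the median, 34.9 kcal/mol, is 1.8 kcal/mol off, outside the allowance; here the barrier at B3LYP-D3(BJ)/def2-SVP taken as it is lies nearer than the sum. This step is one of the 388 steps counted.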